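In `[CH:1]#[N+:4][S-:6].C/[CH:8]=[N:2]/c1ccc(Cl)cc1>>C[C@@H:8]1[S:6][N:4]=[CH:1][N:2]1c1ccc(Cl)cc1`, the bonds to make are C1-N2 and S6-C8. As drawn, from left to right, this step is a 1,3-dipolar cycloaddition of a nitrile sulfide to an imine. No bond is lost outright, but C1-N4 drops to a double bond and N2-C8 drops to a single bond. On the left stands `[CH:1]#[N+:4][S-:6]`, a chain of three heavy atoms: C1 carries one hydrogen and is triple-bonded to N4, and N4 is bonded to S6. As drawn, N4 has a formal plus charge and S6 a formal minus charge. The second molecule, `C/[CH:8]=[N:2]/c1ccc(Cl)cc1`, has its double bond between C8 and N2. C8 carries a methyl group and one hydrogen, and N2 carries a para-chlorophenyl ring. On the right stands `C[C@@H:8]1[S:6][N:4]=[CH:1][N:2]1c1ccc(Cl)cc1`, which carries no formal charges. It is a five-membered ring of one sulfur, two nitrogens and two carbons. In that ring, S6 is joined to N4 and C8, and N2 is joined to C1 and C8. C8 now bears four different groups: the sulfur, the nitrogen, the methyl group and the hydrogen, and the drawing gives it one configuration. The energies are electronic, in the gas phase; a reaction energy is the difference between the separate, relaxed molecules of the two sides; the two levels differ in how the energy is computed, not in the structures: the geometries are those of B3LYP-D3(BJ)/def2-SVP. The reaction energy of this step is -44.6 kcal/mol at M06-2X/def2-TZVP, -48.4 kcal/mol at ωB97M-V/def2-TZVP: a shift of -3.8 kcal/mol. Among the 69 steps counted for this class, shifts run from -5.3 kcal/mol to -3.7 kcal/mol in eight cases of ten, with a median of -4.5 kcal/mol; among those counted, this step lies inside that span. For a further step in this class, the estimate of the reaction energy at ωB97M-V/def2-TZVP is the value at M06-2X/def2-TZVP less 4.5 kcal/mol; 0.8 kcal/mol is the margin, that span's farthest reach from its median; the margin tells how well the one level can stand in for the other in this class, not how accurate either is. Worked on this step, -44.6 kcal/mol less 4.5 kcal/mol makes -49.1 kcal/mol; the calculation at ωB97M-V/def2-TZVP has -48.4 kcal/mol; the difference, 0.7 kcal/mol, is inside the margin.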